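Student: How do I judge how high the barrier is, and where the saddle point sits, when a methyl group of a four-membered lactam swings in to make a cyclopropanone?

Here is the problem as it is set. Take the step `CC1([CH3:5])C[NH:8][C:4]1=O>>C[C@@]1(C[NH2:8])[C:4](=O)[CH2:5]1`. What is the barrier, and is the transition state early, central or late? What follows is enthalpy at B97-D3/def2-mSVP in the gas phase wherever nothing else is named, with each barrier counted from the reactant as the data set optimised it. The energies at B97-D3/def2-mSVP are those of the data set of Grambow, Pattanaik and Green; the set checked that the motion of the imaginary mode fits the bonds that change and reports no path followed down from the saddle point; bond orders, charges and any energy named at B3LYP-D3(BJ)/def2-SVP are ours, on the data set's geometries.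

Begin with the drawn structures. The reactant `CC1([CH3:5])C[NH:8][C:4]1=O` is a four-membered ring holding the amide nitrogen N8 and the carbonyl carbon C4, with two methyl groups on the ring carbon next to C4. C5 is the carbon of one of these methyl groups and H5 is one of its hydrogens. In the product `C[C@]1(C[NH2:8])[CH2:5][C:4]1=O` a three-membered ring holds C4 and C5, and N8 sits as an amino group on a side arm. Four bonds change. C5-C4 forms and N8-H5 forms. C5-H5 breaks and N8-C4 breaks. The four reacting atoms make a ring of four at the transition state.

What would one expect for the height? The forecaster reasoned that N8-C4 was a strong amide bond with partial double character. It reasoned that C5 was an unactivated methyl carbon with a hydrogen that should not be acidic. The forecaster judged that the product ring should cost a great deal and that the amide stabilisation would be gone. It thought that a hydrogen shift within a four-atom array would be geometrically awkward, so the barrier should be very large.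

The calculation gives an 81.6 kcal/mol barrier in enthalpy at B97-D3/def2-mSVP in the gas phase (above the reactant as the data set optimised it). On the height, the blind forecast of 78.0 kcal/mol for the barrier in enthalpy at B97-D3/def2-mSVP in the gas phase (above the reactant as the data set optimised it) came out 3.6 kcal/mol too low. For the two sides the calculation gives a reaction energy of 40.1 kcal/mol in enthalpy at B97-D3/def2-mSVP in the gas phase (between the two sides as the data set optimised them). The way back has a 41.5 kcal/mol reverse barrier in enthalpy at B97-D3/def2-mSVP in the gas phase (above the product as the data set optimised it).

Next question: what does the four-membered array look like at the saddle point? The forecaster expected the new carbon-carbon contact to be well beyond a normal single bond. It expected the hydrogen to be shared about evenly, with the new bond to nitrogen still stretched and the hydrogen still partly held by C5.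

The calculation gives C5-C4 at 2.19 Å and N8-H5 at 1.14 Å and C5-H5 at 1.80 Å and N8-C4 at 1.70 Å at the transition state. On the carbon-carbon distance, the forecast of 2.15 Å for C5-C4 came out 0.04 Å too short, which counts as a hit. On the hydrogen, the forecast of 1.35 Å for N8-H5 came out 0.21 Å too long. For reference, the calculation gives C5-C4 at 1.48 Å in the product as the data set optimised it and N8-H5 at 1.02 Å.

How far has each bond come? A word on the measures: the bond orders are of Wiberg's kind, in the IAO basis and the charges are IAO charges, at B3LYP-D3(BJ)/def2-SVP on the data set's geometries. On the two forming bonds: C5-C4 stands at 17% of its change in bond order at the transition state, and N8-H5 stands at 66% of its change in bond order. On the two breaking bonds: C5-H5 stands at 74% of its change in bond order, and N8-C4 stands at 44% of its change in bond order. N8-C4 is further along than C5-C4 at the transition state. The spread among the four is expressed by a synchronicity of 0.74 at the transition state. For the position as a whole, on average the four forming and breaking bonds stand at 50% of their change in bond order at the transition state, and the saddle point is central.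

Answer: a barrier of 81.6 kcal/mol in enthalpy at B97-D3/def2-mSVP in the gas phase (above the reactant as the data set optimised it); a central transition state.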